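Which bonds have to be made and broken in `[N-:5]=[N+:8]=[O:3].CC(=O)N[CH:7]=[CH2:2]>>CC(=O)N[C@@H:7]1[N:5]=[N:8][O:3][CH2:2]1`, and how high is the barrier of this step? The step drawn here, read from left to right, is a 1,3-dipolar cycloaddition of nitrous oxide to an alkene. O3-C2 and N5-C7 have to be made, while O3-N8 and C2-C7, each drawn double in the reactants, drop to a single bond. Nitrous oxide is the open chain N5, N8, O3, with the formal negative charge on terminal N5 and the formal positive charge on central N8. The alkene is an acetamide whose nitrogen carries a vinyl group: C7 bears that amide nitrogen and one hydrogen, and C2 is the unsubstituted methylene end. The product is a neutral five-membered ring, closed through the two new bonds, with the amide nitrogen on the new stereocentre C7. Gas phase, electronic energies, barriers from the separated molecules; the geometries come from B3LYP-D3(BJ)/def2-SVP. This step's barrier is 36.0 kcal/mol at M06-2X/def2-TZVP and 33.2 kcal/mol at ωB97M-V/def2-TZVP: it moves by -2.8 kcal/mol. The class's own record, 284 steps computed alike: a median move of -2.9 kcal/mol, eight of ten from -3.3 kcal/mol to -2.6 kcal/mol: this step lies inside that span. For a next step of this class computed alike, add the class's median to its barrier at M06-2X/def2-TZVP and allow 0.4 kcal/mol either way for the barrier at ωB97M-V/def2-TZVP: among the steps counted the allowance covered eight of ten or more. Left as they are, this step's two barriers are 2.8 kcal/mol apart; adding the median gives 33.1 kcal/mol and leaves 0.1 kcal/mol: within the allowance. This step is itself among the 284 steps counted.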